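`C[N+:5]([B-:1](F)(F)[CH2:6][C:8](c1ccc(Br)cc1)=[CH2:9])=[CH2:4]`

The two bonds to track, one to make and one to break, are C9-C4 and C6-B1, as drawn in `C[N+:5]([B-:1](F)(F)[CH2:6][C:8](c1ccc(Br)cc1)=[CH2:9])=[CH2:4]>>C[N:5]([B:1](F)F)[CH2:4][CH2:9][C:8](c1ccc(Br)cc1)=[CH2:6]`. As drawn, from left to right, this step is a transfer of the allyl group from boron to the imine carbon within the adduct of an allylborane with an imine, over a ring of six, giving an aminoborane.

Left side: one molecule, neutral overall, with a formal plus on N5 and a formal minus on B1. N5 is the imine nitrogen, double-bonded to the methylene carbon C4, and its bond to B1 is the link that makes this an adduct. The allyl group hangs on B1 through the methylene carbon C6; C6 is joined to C8, and C8 is double-bonded to the terminal methylene carbon C9. Beyond these atoms, C8 carries a para-bromophenyl group, B1 carries two fluorine atoms and N5 carries a methyl group.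

Right side: again one neutral molecule, the aminoborane, now with no formal charges on any atom. C9-C4 is the new bond, and it joins the imine carbon to the far end of the allyl group. C6-B1 is lost, which leaves B1 with three bonds and makes C6 the terminal methylene carbon. C8-C6 rises to a double bond. C9-C8 drops to a single bond. N5-C4 drops to a single bond as well, and the nitrogen ends up with three single bonds and the carbon chain attached through C4.

The class is one in which one molecule becomes another; both reaction energies are differences between the reactant and the product, each at its lowest located minimum, product side less reactant side; a single level serves throughout, B3LYP-D3(BJ)/def2-SVP in the gas phase, for geometries and harmonic frequencies too; free energies are for ideal gases at 298.15 K, each species at 1 atm; the entropy term of a correction is minus that temperature times the change of entropy, so a loss of entropy gives it a plus sign. In electronic energy the reaction energy is -24.7 kcal/mol, in free energy -21.7 kcal/mol: this step's correction comes to +3.0 kcal/mol. The entropy term, taken alone, is +1.3 kcal/mol: the number of molecules does not change, so translation stays and most of rotation too; beside the entropy term stands +1.7 kcal/mol of zero-point energy and thermal enthalpy. Over 17,607 computed steps of every class in which one molecule becomes another (up to 26 non-hydrogen atoms), the corrections have +0.1 kcal/mol as their median, and four in five of them lie from -1.6 kcal/mol to +3.1 kcal/mol; without a class to go by, the rule by the count of molecules gives the estimate: the electronic reaction energy itself, with a margin of 3.0 kcal/mol. In this class by itself 192 steps are counted: a median correction of +1.5 kcal/mol, with four in five from +0.5 kcal/mol to +2.6 kcal/mol; this step's own correction lies over that range. The class's rule gives a further step's reaction energy in free energy as its electronic reaction energy plus 1.5 kcal/mol, and its margin is 1.1 kcal/mol, the greatest distance from the median inside that range; at least four in five of the counted steps lie within it; it is the correction's spread that the margin measures: how accurate the reaction energy is at this level is another matter; the class's margin, 1.1 kcal/mol, is more than half of its median correction's 1.5 kcal/mol: the class's rule tells the sign of the correction rather than its size. On this step the rule by the count of molecules adds nothing: -24.7 kcal/mol against -21.7 kcal/mol computed, 3.0 kcal/mol apart, inside the count's margin of 3.0 kcal/mol. The class's rule, worked likewise: -24.7 kcal/mol plus 1.5 kcal/mol gives -23.2 kcal/mol, and that lies 1.5 kcal/mol from the computed -21.7 kcal/mol, outside the class's margin of 1.1 kcal/mol; here the class's rule comes nearer.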